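At the reactant end of the path, before any bond has started to change, two molecules are present, each with its bonding as drawn. One is the azimine `CN(C)C(=O)[N-:2]/[N+:8](C)=[N:9]/C` and the other is the alkyne `C[C:5]#[CH:4]`, which is propyne. The reaction as drawn is `CN(C)C(=O)[N-:2]/[N+:8](C)=[N:9]/C.C[C:5]#[CH:4]>>CN(C)C(=O)[N:2]1[N:8](C)[N:9](C)[C:5](C)=[CH:4]1`. The step drawn here, read from left to right, is a 1,3-dipolar cycloaddition of an azimine to an alkyne.

The azimine is an open chain of three nitrogen atoms, N2, N8 and N9. N8 is the central atom of that chain; it carries a formal positive charge and a methyl group. N2 stands at one end of the chain and carries a formal negative charge. It is also bonded to the carbonyl carbon of a dimethylcarbamoyl group, whose amide nitrogen bears two methyl groups. N9 stands at the other end, carries a methyl group and has no formal charge. N9-N8 is the double bond of the chain, while N8-N2 is drawn as a single bond on both sides of the reaction. The two ends of the chain therefore differ in their substituents and in their formal charges.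

The alkyne has two different ends as well. C5 carries a methyl group, and C4 carries a hydrogen atom. The drawing pairs the ends in one particular way: N9 meets C5, and N2 meets C4. Two bonds form, N9-C5 and N2-C4. N9-N8 drops to a single bond. C5-C4, a triple bond in the alkyne, is a double bond in the product. The drawing shows no bond that breaks.

The product is a neutral five-membered ring, which runs N2, N8, N9, C5, C4 and closes back to N2. The formal charges of the azimine are gone from it. Its one ring double bond is C5-C4, and each of the three ring nitrogen atoms is joined to its neighbours by single bonds. The substituents stay where they stood in the reactants: the dimethylcarbamoyl group on N2, a methyl group each on N8, N9 and C5, and the hydrogen atom on C4. Three methyl groups thus sit on three consecutive ring atoms, and the carbonyl group sits on the ring nitrogen next to the ring carbon that bears hydrogen.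

Counted from the complex of the two partners, the energies are electronic, at B3LYP-D3(BJ)/def2-SVP in the gas phase; how far a bond has come is measured by the share made of its change in Wiberg bond order from end to end of the path. The step has a barrier of 19.9 kcal/mol and a reaction energy of -41.2 kcal/mol. At the saddle point N9-C5 measures 2.17 Å (bond order 0.34) and N2-C4 measures 2.08 Å (bond order 0.36). On the mean the two forming bonds have come 33% of their way at the saddle point; the 158 steps of its class computed alike show a median of 30%, eight of ten between 28% and 32%: this step lies at the upper edge of that span, within a point of its end. Of these steps the half with a reaction energy of -51.5 kcal/mol or under has its saddle points at a median of 29%, the other half at 30%: within a point of each other: in this class the two halves do not part; this step is of the less downhill half. Its class beside two others computed alike, in the order of their median reaction energies; each gives that median and the median of how far the bonds have come at the saddle points: this step's class, 158 steps: -51.5 kcal/mol, 30%; a Wolff rearrangement, 90 steps: -23.2 kcal/mol, 40%; a loss of dihydrogen from a cyclohexa-1,4-diene to an arene, 45 steps: -3.4 kcal/mol, 47%. On a next step of this step's class allow for 2 points to either side of the class's median: eight of ten or more of its steps lie within that. At the more reliable ωB97M-V/def2-TZVP the median reaction energy for the Wolff rearrangement would be about -33 kcal/mol in place of -23.2 kcal/mol.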